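Student: Here is the step, `CC(C)[C:6]([C-:8](S(C)(=O)=O)[N+:3](C)=[CH2:4])=[O:1]>>CC(C)[C:6]1=[C:8](S(C)(=O)=O)[N:3](C)[CH2:4][O:1]1`: which bonds change, and what is the molecule on each side?

Tutor: The bond to be made is C4-O1, between the methylene carbon and the carbonyl oxygen; what has to go is the second bond of two double bonds, N3-C4 and C6-O1. As drawn, from left to right, this step is a ring closure of an acyl azomethine ylide to a 4-oxazoline.

On the left stands a single open-chain molecule. It carries two formal charges, plus on N3 and minus on C8, and its net charge is zero. C4 is a methylene end, double-bonded to N3, and N3 bears a methyl group as well. C8 bears the methylsulfonyl group. C6 is the carbonyl carbon of a ketone, with an isopropyl group on its other side, and O1 is the oxygen of that ketone.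

On the right stands a single molecule as well, this time with no formal charge on any atom. C4-O1 closes a five-membered ring made up of O1, C6, C8, N3 and C4. N3-C4 drops to a single bond, and C6-O1 drops to a single bond, which leaves O1 as a ring oxygen with two single bonds. C8-C6, drawn single on the left, rises to a double bond inside the ring.

The geometries, the harmonic frequencies and the energies all come from one level, B3LYP-D3(BJ)/def2-SVP in the gas phase; both reaction energies are differences between the reactant and the product, each at its lowest located minimum, product side less reactant side; throughout this class one molecule becomes another; free energies are for ideal gases at 298.15 K, each species at 1 atm; the entropy term of a correction is minus that temperature times the change of entropy, so a loss of entropy gives it a plus sign. The electronic reaction energy of this step, -11.1 kcal/mol, becomes -9.8 kcal/mol in free energy: the correction amounts to +1.3 kcal/mol. +0.4 kcal/mol is the entropy term by itself: with the count of molecules unchanged, translation carries over and rotation nearly so; the rest of the correction, +0.9 kcal/mol, is zero-point energy and thermal enthalpy. Over 17,607 computed steps of every class in which one molecule becomes another (up to 26 non-hydrogen atoms), the corrections centre on a median of +0.1 kcal/mol, with four in five between -1.6 kcal/mol and +3.1 kcal/mol; so the rule by the count of molecules reads, for a step of no known class: its electronic reaction energy unchanged, with 3.0 kcal/mol as the margin. Taken by itself, this class has 55 counted steps with a median correction of +1.3 kcal/mol, and +0.8 kcal/mol to +1.8 kcal/mol holds four in five; this step lies inside that range. For a further step of the class: add 1.3 kcal/mol to its electronic reaction energy to obtain the one in free energy; margin 0.5 kcal/mol, that range's farthest reach from its median, which covers at least four in five of the counted steps; both margins are on the correction between the two kinds of energy, neither on the level's own error. Here the rule by the count of molecules leaves -11.1 kcal/mol as it stands, and the calculation gives -9.8 kcal/mol: a gap of 1.3 kcal/mol, inside that rule's margin of 3.0 kcal/mol. The class's rule on this step: -11.1 kcal/mol plus 1.3 kcal/mol gives -9.8 kcal/mol, which is the computed value to the tenth; on this step the class's rule is the closer of the two.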